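Here is the step, and I'll read it from the far end of the ligand: `[Rh+2:3]<-1<-2<-3<-4(<-[cH-]5[cH]1[cH]2[cH]4[cH]53)(<-[n:6]1c(cc(cc1-c1c(C)sc(C)[cH:4]1)-c1oc(C)cc1)-c1cscc1)[O:2]C(=[O:1])C(C)(C)C>>[Rh+2:3]<-1<-2<-3<-4<-5(<-[O:2]=C(C(C)(C)C)[OH:1])(<-[cH]6[cH-]1[cH]2[cH]4[cH]63)[c:4]1c(-c2cc(cc([n:6]52)-c2cscc2)-c2ccc(C)o2)c(sc1C)C` Begin at the unsubstituted thiophene ring, tied through a ring carbon to the pyridine ring. Cross the pyridine past the methylfuran on its far carbon to the other flank, where a second thiophene ring carries C4 and its H4. That ring has two methyls, each on a carbon next to the sulfur, and one of those carbons is bonded to C4. From there the pyridine nitrogen N6 leads on to Rh3. In kind, the step is a metalation of an aromatic carbon by rhodium, with the proton passed to a bound carboxylate. In the starting complex Rh3 bears cyclopentadienyl and pivalate. The neural network potential OrbMol v2 produced both geometries and energies. By the drawing, Rh3-C4 and H4-O1 form, and C4-H4 breaks. The drawing omits it, but at the start C4 is in contact with Rh3. The system is a singly charged cation, computed without a counterion.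

The forecaster saw the kind of step, the drawing and a short note on the start, and no number. The forecaster read the start as already far along the path, with N6 on the metal, the pivalate held through one oxygen and the proton facing only a short hop to the free carbonyl oxygen O1 through a compact six-membered arrangement. With no ligand having to leave, and with a fairly strong internal base and a cationic metal pulling on the C4-H4 bond, the forecaster looked for a modest barrier. The bare cyclopentadienyl ring seemed to keep the metal electrophilic and the space around it open, while the two fused five-membered rings of the forming metallacycle and the thiophene methyls pressing on their neighbours seemed likely to add a little. The forecaster took the product to be mildly downhill, with a strong bond from rhodium to an electron-rich thienyl carbon set against ring strain. It pictured a saddle point late for the metal-carbon bond, with that bond almost formed, C4-H4 well stretched and the proton about midway to O1.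

Now for the calculation. OrbMol v2 approximates ωB97M-V/def2-TZVPD, and a small network trained at this level on similar steps corrected its electronic energies. The barrier starts from the form with a free carboxylate arm, not from the chelate. The scale is gas-phase electronic energy, from the starting minimum. The step climbs over a 9.4 kcal/mol barrier. The path began from one starting conformer. The guess for the barrier, 9.0 kcal/mol, was 0.4 kcal/mol too low. The end lies 7.7 kcal/mol below the start. On end minus start the forecaster offered -4.0 kcal/mol, which is 3.7 kcal/mol too high. The product faces a return barrier of 17.1 kcal/mol. Zero-point energy is not part of the electronic energies, and a hydrogen moves in this step.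

Next come the atoms, read along the path. Rh3-C4 goes from 2.40 Å before the step to 2.16 Å at the saddle point and to 2.01 Å after the step. For Rh3-C4 in the transition state the forecast was 2.17 Å, 0.01 Å too long. C4-H4 is 1.08 Å before the step and 1.25 Å in the transition state. On C4-H4 at the saddle the forecaster said 1.36 Å, which is 0.11 Å too long. H4-O1 goes from 1.40 Å at the saddle point to 0.99 Å after the step. At the transition state the angle C4-H4-O1 comes to 174°. Rh3-O2 runs from 2.04 Å before the step to 2.08 Å in the transition structure and to 2.15 Å after the step. Rh3-N6 stays at 2.13 Å throughout. The angle O2-Rh3-C4 measures 96° at the transition state.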